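Which bonds have to be made and broken in `COC[C@:9]1(C)[CH:5]=[CH:7][CH2:8]1>>COC/[C:9](C)=[CH:5]\[CH:7]=[CH2:8]`?

C9-C8 has to break, C9-C5 and C7-C8 have to be made into double bonds, and C5-C7 has to become a single bond. The step drawn here, read from left to right, is an electrocyclic ring opening of a cyclobutene.

Start with the reactant, `COC[C@:9]1(C)[CH:5]=[CH:7][CH2:8]1`. Its four-membered ring runs from C9 to C5, on to C7, on to C8 and back to C9. The ring holds one double bond, between C5 and C7, and each of these two carbons carries one hydrogen. C8 is a methylene carbon, with two hydrogens and no other substituent. C9 is the quaternary carbon of the ring and a stereocentre as drawn: beyond its two ring bonds it carries a methyl group and a methoxymethyl group, whose oxygen stands one carbon away from C9. All the substitution on the ring therefore sits at C9, one end of the bond that breaks, while the other end, C8, is bare of substituents.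

The product, `[CH2:8]=[CH:7]/[CH:5]=[C:9](/C)COC`, is an open-chain conjugated diene, with its double bonds at C9-C5 and C7-C8, joined by the single bond C5-C7. C8 is now a terminal methylene group, and C5 and C7 each keep their one hydrogen. C9 bears the methyl group, the methoxymethyl group and the double bond to C5, and its stereocentre is gone. As drawn, the methoxymethyl group and C7 stand on the same side of the C9-C5 double bond.

Counted from the reactant at its lowest located minimum: electronic energies, gas phase, geometries from B3LYP-D3(BJ)/def2-SVP throughout. At B3LYP-D3(BJ)/def2-SVP this step's barrier is 34.1 kcal/mol, at ωB97M-V/def2-TZVP 37.3 kcal/mol: a move by +3.2 kcal/mol. In its class, 208 steps computed alike, the same change comes to +3.4 kcal/mol in the median and to between +1.7 kcal/mol and +4.7 kcal/mol in eight of ten: this step lies inside that span. In eight of ten or more of these steps the class's median, added to the barrier at B3LYP-D3(BJ)/def2-SVP, gave the barrier at ωB97M-V/def2-TZVP to within 1.7 kcal/mol: on a next step of the class computed alike allow for that much. Held against this step: the sum, 37.5 kcal/mol, lies 0.2 kcal/mol from the barrier at ωB97M-V/def2-TZVP, 37.3 kcal/mol: inside the allowance.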